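`Fc1ccc([C:5]2=[C:4](F)[C:6](=[O:2])[C:10](=[O:8])[O:1]2)cc1>>[O+:8]#[C-:10].Fc1ccc([C:5](=[O:1])[C:4](F)=[C:6]=[O:2])cc1`

`CC(C)(C)O[C:5]1=[C:4](F)[C:6](=[O:2])[C:10](=[O:8])[O:1]1>>CC(C)(C)O[C:5]([C:4](F)=[C:6]=[O:2])=[O:1].[C-:10]#[O+:8]`

The two reactions drawn here belong to one class: read from left to right, each is a loss of carbon monoxide from a furan-2,3-dione to an alpha-oxoketene.

Both the 4-fluorophenyl member and the tert-butoxy member start from the same core. Each reactant is a five-membered ring of one oxygen and four carbons, with two carbonyl groups side by side. Going round the ring, O1 is the ring oxygen, bonded to C10 and C5. C10 carries the carbonyl oxygen O8, and its neighbour C6 carries the carbonyl oxygen O2. C4 bears a fluorine, and C4 and C5 are joined by the ring's double bond.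

In both members two bonds break, O1-C10 and C10-C6, and no bond forms between atoms that were unconnected. The ring opens, and C10 leaves with O8 as carbon monoxide, with C10-O8 rising to a triple bond. O1-C5 rises to a double bond. C4-C5 drops to a single bond. C6-C4 rises to a double bond, so C4, C6 and O2 make up a ketene unit.

The one group that is changed sits on C5: an aromatic ring bonded through carbon in the 4-fluorophenyl member, and a tert-butoxy group bonded through its oxygen in the tert-butoxy member. C5 is itself a reacting atom. It keeps its three neighbours, while its bonds to O1 and C4 change from single to double and from double to single. It is also bonded to O1, an atom at one of the breaking bonds.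

Each reaction gives carbon monoxide and an open-chain ketene with the fluorine still on C4. The carbonyl at C5 is an aryl ketone in the 4-fluorophenyl member's product and a tert-butyl ester in the tert-butoxy member's.

The kind of energy and the medium stay the same throughout: electronic energy, in the gas phase; both levels are asked on one set of geometries, optimised at B3LYP-D3(BJ)/def2-SVP; both members' barriers are counted from the reactant at its lowest located minimum; a gap is called only where it is larger than 1.0 kcal/mol.

The barriers at M06-2X/def2-TZVP are 35.0 kcal/mol for the 4-fluorophenyl member and 21.5 kcal/mol for the tert-butoxy member: the tert-butoxy member has the lower one, by 13.5 kcal/mol.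

At ωB97M-V/def2-TZVP the barrier is 33.2 kcal/mol for the 4-fluorophenyl member and 20.5 kcal/mol for the tert-butoxy member; the gap is 12.7 kcal/mol, and the lower barrier is the tert-butoxy member's.

With the change of level the 4-fluorophenyl member's barrier moves by -1.8 kcal/mol and the tert-butoxy member's by -1.0 kcal/mol; with its sign, as the tert-butoxy member's barrier less the 4-fluorophenyl member's, the gap reads -13.5 kcal/mol and then -12.7 kcal/mol: a move of 0.8 kcal/mol.

Across 345 counted pairs of 238 reactions in this class, by size, the median move is 1.2 kcal/mol for a barrier and 0.2 kcal/mol for a gap, and eight gaps of ten move by 0.6 kcal/mol or less; among the 196 pairs with a called gap at M06-2X/def2-TZVP the order is the same at ωB97M-V/def2-TZVP for 186, the other way round for none and too close to call for 10; the count holds this pair too.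

If a further pair of this class is in question, the estimate of the gap at ωB97M-V/def2-TZVP is the gap at M06-2X/def2-TZVP, to within 0.6 kcal/mol in eight cases of ten; a single barrier is another matter: its median move, 1.2 kcal/mol, is at least twice the gap's, 0.2 kcal/mol; these numbers are on the change of level alone, not on how true either level is.

Here the gap moves by 0.8 kcal/mol and so lies beyond the 0.6 kcal/mol that eight of ten keep; and the order stands: the lower barrier is the tert-butoxy member's at M06-2X/def2-TZVP and at ωB97M-V/def2-TZVP.

How often such an estimate holds was counted on some computed cases of the class; for further cases it may hold less often.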